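`O[CH:8]=[O:7].[H]/N=[C:6](/C)[NH2:1]`

Student: How high is the barrier of this step, and how does the number differ between levels of theory?

Tutor: Begin with the bonds. Two new bonds, N1-C8 and C6-O7, form, and C6-N1 breaks. The formic acid `O[CH:8]=[O:7]` brings the carbonyl pair C8 and O7; the amidine `[H]/N=[C:6](/C)[NH2:1]` brings C6 and its amino nitrogen N1. In the product `[H]/N=[C:6](/C)[O:7][CH:8](O)[NH2:1]` the amino group stands on C8, and O7 bridges C6 and C8, so C8-O7 drops to a single bond. Written whole, the step is `O[CH:8]=[O:7].[H]/N=[C:6](/C)[NH2:1]>>[H]/N=[C:6](/C)[O:7][CH:8](O)[NH2:1]`. In effect the carbonyl group is inserted into the bond between C6 and N1. At the saddle point the reacting atoms N1, C6, O7 and C8 form a ring of four atoms.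

Now your question splits in two. How high does this four-membered saddle point lie above the two separated molecules? And what does each other level make of it, when the structures are left as they were optimised?

Before any energy, the convention: the level is B3LYP-D3(BJ)/def2-SVP in the gas phase and the energies are given in electronic energy, unless something else is named; a barrier is counted from the separated molecules.

For the structures as optimised the calculation gives a barrier of 48.5 kcal/mol in electronic energy above the separated molecules at B3LYP-D3(BJ)/def2-SVP in the gas phase. Three further values belong beside it, and the structures stay untouched throughout. The second entry is a barrier of 53.4 kcal/mol in electronic energy above the separated molecules at B3LYP/def2-SVP//B3LYP-D3(BJ)/def2-SVP in the gas phase. Next comes a barrier of 50.7 kcal/mol in electronic energy above the separated molecules at M06-2X/def2-TZVP//B3LYP-D3(BJ)/def2-SVP in the gas phase. The fourth entry is a barrier of 50.5 kcal/mol in electronic energy above the separated molecules at ωB97M-V/def2-TZVP//B3LYP-D3(BJ)/def2-SVP in the gas phase.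

With the barriers told, turn to the shifts, in the same order of levels. Set against B3LYP-D3(BJ)/def2-SVP, B3LYP/def2-SVP//B3LYP-D3(BJ)/def2-SVP raises the barrier, counted from the separated molecules, by 4.9 kcal/mol, both in electronic energy in the gas phase. Set against B3LYP-D3(BJ)/def2-SVP, M06-2X/def2-TZVP//B3LYP-D3(BJ)/def2-SVP raises the barrier, counted from the separated molecules, by 2.1 kcal/mol, both in electronic energy in the gas phase. Set against B3LYP-D3(BJ)/def2-SVP, ωB97M-V/def2-TZVP//B3LYP-D3(BJ)/def2-SVP raises the barrier, counted from the separated molecules, by 2.0 kcal/mol, both in electronic energy in the gas phase.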